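`N#C[C:7]#[C:2][CH2:6][B:3]1OCCO1.CC(C)[CH:9]=[O:5]`

Six atoms stand in the ring where the bonds change: C6, B3, O5, C9, C7 and C2, in that order around the ring. The reaction as drawn is `N#C[C:7]#[C:2][CH2:6][B:3]1OCCO1.CC(C)[CH:9]=[O:5]>>CC(C)[C@@H:9]([C:7](C#N)=[C:2]=[CH2:6])[O:5][B:3]1OCCO1`.

The step drawn here, read from left to right, is a propargylboration of an aldehyde, in which the far end of the triple bond takes the carbonyl carbon over a ring of six.

In `N#C[C:7]#[C:2][CH2:6][B:3]1OCCO1`, B3 is bonded to two ring oxygens and to the methylene carbon C6. C6 stands on C2, and C2 is triple bonded to C7, which bears the cyano group. In `CC(C)[CH:9]=[O:5]`, C9 is double bonded to O5 and bears the isopropyl group and one hydrogen.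

In `[CH2:6]=[C:2]=[C:7](C#N)[C@@H:9]([O:5][B:3]1OCCO1)C(C)C`, C7-C9 is a new bond and B3-O5 is a new bond, and C6-B3 is lost. Two bonds form and one breaks. As drawn, O5-C9 drops to a single bond and C2-C6 rises to a double bond, while C7-C2 is a double bond in place of the triple bond. The boron atom now hangs on oxygen, and the carbon C7 carries the cyano group, the new carbon-carbon bond and the double bond to C2.

The drawing leaves four things open: where the transition state lies on the way, how far the bond changes have come there, how high it stands, and in which order the bonds change.

Unless the sentence names something else, read every energy as electronic energy at B3LYP-D3(BJ)/def2-SVP in the gas phase and every barrier as measured from the complex of the two partners, and the bond orders are of Wiberg's kind, in the IAO basis. Where on the way does the transition state lie? The transition state lies at 71% of the stretch of the path in which the bonds change. The bonds to look at in the computed structure are C7-C9, B3-O5 and C6-B3, and the point at 71% of the stretch of the path in which the bonds change has an electronic energy at B3LYP-D3(BJ)/def2-SVP in the gas phase of 13.0 kcal/mol above the complex of the two partners, with 2.20 Å for C7-C9 (bond order 0.31), 1.48 Å for B3-O5 (0.79), 1.85 Å for C6-B3 (0.52).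

How far have the bond changes come at this transition state? Judged by how far the bond changes have come at the transition state, 48% on average (under 40% early, over 60% late), the transition state is central; the per cent of the stretch says where it lies on the way, which is another measure.

How high does it stand? The calculation gives a 13.0 kcal/mol barrier at B3LYP-D3(BJ)/def2-SVP in the gas phase, in electronic energy, above the complex of the two partners. Right beside it stands a 14.7 kcal/mol barrier at ωB97M-V/def2-TZVP//B3LYP-D3(BJ)/def2-SVP in the gas phase, in electronic energy, above the complex of the two partners.

Do C7-C9, B3-O5 and C6-B3 change together, or one after the other? Along the path C7-C9 lags behind B3-O5, and along the path C6-B3 lags behind B3-O5. Along the path C6-B3 and C7-C9 change together. The path has a single stage.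

C7-C9, B3-O5 and C6-B3 are again the bonds to look at, and the point at 99% of the stretch of the path in which the bonds change has an electronic energy at B3LYP-D3(BJ)/def2-SVP in the gas phase of 14.3 kcal/mol below the complex of the two partners, with 1.60 Å for C7-C9 (bond order 0.89), 1.36 Å for B3-O5 (1.09), 2.42 Å for C6-B3 (0.08). The path goes on beyond the point at 99% of that stretch: the energy there is still 14.9 kcal/mol above the minimum at the product end of the path. The calculation finds a reaction energy of -29.2 kcal/mol at B3LYP-D3(BJ)/def2-SVP in the gas phase, in electronic energy, between the minima at the two ends of the path.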